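The bonds to be made and broken are named by the labels of the reaction: `C[CH:9](C)[C@@:8](C)(O)[C:5](N)=O>>C[C:9](C)=[C:8](C)O.N[CH:5]=O`. A class here gathers steps in which the same bonds change; in this step a carbon-hydrogen bond forms, a carbon-carbon bond breaks, a carbon-hydrogen bond breaks and a carbon-carbon single bond becomes a double bond; its fellow members are steps that start from one molecule, from two public data sets, recomputed here. In the steps of one class the same bonds change and the same ones share an atom; the members have at most 10 non-hydrogen atoms.

C5-H9 forms, C9-H9 breaks, C8-C5 breaks, and C8-C9 rises to a double bond. The reactant `C[CH:9](C)[C@@:8](C)(O)[C:5](N)=O` is a primary amide whose carbonyl carbon C5 carries an amino group and is joined to the stereocentre C8. C8 is a tertiary alcohol carbon: besides C5 it bears a methyl group, a hydroxyl group and C9. C9 is the methine carbon of an isopropyl group, bearing two methyl groups and the hydrogen H9. The atom that receives H9 is C5, which lies across C8 from C9. At the saddle point the reacting atoms H9, C9, C8 and C5 form a ring of four atoms. The step yields two molecules. The double bond is the new feature of the enol `C[C:9](C)=[C:8](C)O`, whose ends are C8, with its methyl and hydroxyl groups, and C9, with two methyl groups. Formamide, `N[CH:5]=O`, is the second product: C5 bears the former H9 in place of C8, beside its amino group and carbonyl oxygen.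

The geometries come from B3LYP-D3(BJ)/def2-SVP; the barriers, electronic energies in the gas phase, count from the minimum at the reactant end of the path. The barrier of this step: 91.6 kcal/mol at M06-2X/def2-TZVP; 91.2 kcal/mol at ωB97M-V/def2-TZVP; the move, -0.4 kcal/mol. The 309 steps of its class computed alike show +0.2 kcal/mol in the median for that change, eight of ten between -1.6 kcal/mol and +1.3 kcal/mol: this step lies inside that span. In the median the class hardly moves, by +0.2 kcal/mol: what matters is the allowance; the barrier at ωB97M-V/def2-TZVP of a next step computed alike is estimated by its barrier at M06-2X/def2-TZVP with the class's median added, give or take 1.8 kcal/mol: of the steps counted, eight of ten or more bear that out. Taken as it is, this step's barrier at M06-2X/def2-TZVP misses the one at ωB97M-V/def2-TZVP by 0.4 kcal/mol; once the median is added the distance is 0.6 kcal/mol (the sum: 91.8 kcal/mol): within the allowance; on this step the median added makes the miss larger, not smaller. The 309 steps counted include this step.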